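Bonds to make and break in `COC(=O)[C:9]1=[CH:3][C@H:1]2[C:10](=O)[O:8][C@@H:4]1[C:7](C)=[C:6]2C=O>>COC(=O)[c:9]1[cH:3][cH:1][c:6](C=O)[c:7](C)[cH:4]1.O=[C:10]=[O:8]`: C1-C10 and C4-O8 break. The step drawn here, read from left to right, is a retro-Diels-Alder loss of carbon dioxide from the bicyclic adduct of a 2-pyrone and an alkyne. Bonds to make: none between atoms that were apart on the left. The left side is one molecule, a bicycle with C1 and C4 as bridgeheads and three bridges between them: C3-C9, C6-C7 and the lactone link C10-O8. The carbocycle C1, C3, C9, C4, C7, C6 has six members, with C3-C9 and C6-C7 drawn double. C10 is the lactone carbonyl carbon, bonded to C1 and O8, and O8 is bonded to C4. C1 and C4 are stereocentres, each with one hydrogen. On the alkene bridges, C3 has a hydrogen, C9 the methyl ester, C7 a methyl group and C6 a formyl group. The right side is two molecules. One is a benzene ring built from those six carbons, with the formyl group para to the ester and ortho to the methyl group; C1 and C4 have stopped being stereocentres. C1-C3, C1-C6, C9-C4 and C4-C7, each drawn single on the left, gain double-bond character in that ring, and C3-C9 and C6-C7 are drawn as benzene ring bonds. The other molecule is carbon dioxide, made of C10, its carbonyl oxygen and O8, and O8-C10 rises to a double bond. In this class one molecule becomes two; a single level serves throughout, B3LYP-D3(BJ)/def2-SVP in the gas phase, for geometries and harmonic frequencies too; each reaction energy is the difference between the separate, relaxed molecules of the two sides: what the product side has, less what the reactant side has; 298.15 K, every species an ideal gas at 1 atm. For this step the calculation gives a reaction energy of -43.9 kcal/mol in electronic energy and of -57.1 kcal/mol in free energy: its correction is -13.2 kcal/mol. The entropy term alone comes to -11.9 kcal/mol: two molecules move and turn freely where one did, and what was vibration is now free motion; the rest of the correction, -1.3 kcal/mol, is zero-point energy and thermal enthalpy. Taking every class together, over 8,144 computed steps in which one molecule becomes two, none larger than 24 non-hydrogen atoms, -15.1 kcal/mol is the median correction, and from -17.1 kcal/mol to -13.3 kcal/mol lie four in five; where no class is known, take 15.1 kcal/mol off the electronic reaction energy and keep a margin of 2.0 kcal/mol. The margin is too narrow for some kinds of splitting, though, which take off about 18 kcal/mol. -13.5 kcal/mol is the median correction of 367 counted steps of this one class; four in five of them lie from -14.4 kcal/mol to -12.9 kcal/mol; this step's own correction lies inside that range. For a further step of the class: take 13.5 kcal/mol off its electronic reaction energy to obtain the one in free energy; margin 0.9 kcal/mol (how far that range reaches from its median); it is the correction's spread that the margin measures: how accurate the reaction energy is at this level is another matter. For this step the count of molecules alone leads to -59.0 kcal/mol, the calculation to -57.1 kcal/mol: a gap of 1.9 kcal/mol, inside the count's margin of 2.0 kcal/mol. The class's rule on this step: -43.9 kcal/mol less 13.5 kcal/mol gives -57.4 kcal/mol, 0.3 kcal/mol from the computed -57.1 kcal/mol, inside the class's margin of 0.9 kcal/mol; the nearer estimate is the class's.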